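Let us start at the reactant end of the path, where every bond is still as drawn. You have two molecules. One is the azide `N#CC[N:1]=[N+:9]=[N-:2]`, a chain of three nitrogen atoms. N1 carries the cyanomethyl group, N9 sits in the middle with the formal positive charge, and N2 is the free end with the formal negative charge. The other molecule is the alkyne `COB(OC)[C:8]#[CH:3]`. C8 carries the boron atom with its two methoxy groups, and C3 carries only a hydrogen atom.

What has to happen to reach `COB(OC)[c:8]1[n:1](CC#N)[n:9][n:2][cH:3]1`? Read the labels. N1-C8 forms, and N2-C3 forms. These two new bonds close a ring of five atoms, made of the three nitrogens and the two alkyne carbons. In the drawn product the substituted nitrogen stands next to the carbon that bears boron. Inside the partners, the triple bond C8-C3 gives up bond order, and so does N9-N2.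

That leaves you with questions the drawings cannot settle. How high is the climb? Where along the path does the transition state lie? And how far has each of the two new bonds come at each point you look at?

You need conventions for the answers. For the energies, the level is B3LYP-D3(BJ)/def2-SVP in the gas phase and the energies are given in electronic energy, unless something else is named; a barrier is counted from the complex of the two partners. For the bonds, the bond orders are of Wiberg's kind, in the IAO basis.

Now walk along the path. Stop near the start of the stretch and look at the two gaps between the partners, the one from N1 to C8 and the one from N2 to C3. In the calculation, at 2% of the stretch of the path in which the bonds change the electronic energy at B3LYP-D3(BJ)/def2-SVP in the gas phase is 9.8 kcal/mol above the complex of the two partners, with N1-C8 at 2.53 Å (bond order 0.06), N2-C3 at 2.44 Å (0.09).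

What do you look for next? The top of the profile, and where it sits. Here the transition state lies at 30% of the stretch of the path in which the bonds change. Look again at the same two gaps at that place: at 30% of the stretch of the path in which the bonds change the electronic energy at B3LYP-D3(BJ)/def2-SVP in the gas phase is 16.5 kcal/mol above the complex of the two partners, with N1-C8 at 2.30 Å (bond order 0.22), N2-C3 at 2.00 Å (0.39). How is such a position to be named? The verdict is this: judged by how far the bond changes have come, the transition state is early.

So how high is the climb? The path's own summit corresponds to a 16.5 kcal/mol barrier in electronic energy above the complex of the two partners at B3LYP-D3(BJ)/def2-SVP in the gas phase. A single-point energy on the same geometries yields a 21.8 kcal/mol barrier in electronic energy above the complex of the two partners at ωB97M-V/def2-TZVP//B3LYP-D3(BJ)/def2-SVP in the gas phase.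

Beyond the summit, follow each new bond by itself. For the bond at the boron-bearing carbon, N1-C8 reaches half of its change at 62% of the stretch of the path in which the bonds change. For the bond at the carbon that bears hydrogen, N2-C3 reaches half of its change at 45% of that stretch. Is there any resting place on the way, a second hump? As to the profile, the path has a single stage.

Finally, go to the product end and look at the ring, at the two bonds that were gaps when you began. The computed path shows that at 99% of the stretch of the path in which the bonds change the electronic energy at B3LYP-D3(BJ)/def2-SVP in the gas phase is 49.8 kcal/mol below the complex of the two partners, with N1-C8 at 1.45 Å (bond order 1.16), N2-C3 at 1.38 Å (1.30).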